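The drawn step `CS(=O)(=O)n1[cH:7][cH:6][cH:3][cH:9]1.CC/[CH:1]=[N:2]/C>>CC[C@@H:1]1[C@@H:7]2N(S(C)(=O)=O)[C@@H:9]([CH:3]=[CH:6]2)[N:2]1C` has two bonds to make, C7-C1 and C9-N2. No atom pair loses its bond altogether; instead, C1-N2 drops to a single bond, C7-C6 and C3-C9 each drop to a single bond, and C6-C3 rises to a double bond. The partners are a pyrrole ring with a methanesulfonyl group on its nitrogen, `CS(=O)(=O)n1[cH:7][cH:6][cH:3][cH:9]1`, and an imine with ethyl on C1 and methyl on N2, `CC/[CH:1]=[N:2]/C`. C7 is joined to C1 and C9 to N2, so a ring of six atoms closes through C6 and C3, and the nitrogen that carries the sulfonyl group bridges C7 and C9 in `CC[C@@H]1[C@H]2C=C[C@@H](N1C)N2S(C)(=O)=O`.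

The step drawn here, read from left to right, is a hetero-Diels-Alder reaction of a diene with a heterodienophile.

How high is the barrier of this step? Which quantity is being quoted when one figure stands for that height? How far does the figure move with the kind of energy, and how far with the level of theory?

To fix a starting figure, here the level is ωB97M-V/def2-TZVP//B3LYP-D3(BJ)/def2-SVP in the gas phase, energies are told in electronic energy and a barrier is measured from the separated molecules, save where something else is named. The calculation gives the step a 35.4 kcal/mol barrier in electronic energy above the separated molecules at ωB97M-V/def2-TZVP//B3LYP-D3(BJ)/def2-SVP in the gas phase.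

The kinds of energy come next, one at a time. Zero-point energy is the first term to enter: the saddle point then carries a 37.2 kcal/mol barrier in electronic energy with zero-point energy above the separated molecules at ωB97M-V/def2-TZVP//B3LYP-D3(BJ)/def2-SVP in the gas phase, and going from electronic energy to electronic energy with zero-point energy at B3LYP-D3(BJ)/def2-SVP in the gas phase raises the barrier, counted from the separated molecules, by 1.8 kcal/mol. Enthalpy is the next term: the step has a 36.3 kcal/mol barrier in enthalpy above the separated molecules at ωB97M-V/def2-TZVP//B3LYP-D3(BJ)/def2-SVP in the gas phase, and going from electronic energy to enthalpy at B3LYP-D3(BJ)/def2-SVP in the gas phase moves the barrier, counted from the separated molecules, by 0.9 kcal/mol: the two values count as about the same.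

The free energy of activation is the difference in Gibbs free energy between the saddle point and the separated reactants in a chosen standard state, the quantity that enters the rate constant of transition state theory. Free energy with harmonic modes yields a 51.4 kcal/mol barrier in free energy (harmonic, 1 atm) above the separated molecules at ωB97M-V/def2-TZVP//B3LYP-D3(BJ)/def2-SVP in the gas phase, and going from electronic energy to free energy (harmonic, 1 atm) at B3LYP-D3(BJ)/def2-SVP in the gas phase raises the barrier, counted from the separated molecules, by 16.0 kcal/mol. With the treatment of the low modes changed, the calculation arrives at a 51.8 kcal/mol barrier in free energy (low modes after Grimme, 1 atm) above the separated molecules at ωB97M-V/def2-TZVP//B3LYP-D3(BJ)/def2-SVP in the gas phase, and going from electronic energy to free energy (low modes after Grimme, 1 atm) at B3LYP-D3(BJ)/def2-SVP in the gas phase raises the barrier, counted from the separated molecules, by 16.4 kcal/mol.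

The standard state is the remaining choice. Harmonic modes at the other standard state yield a 49.6 kcal/mol barrier in free energy (harmonic, 1 M) above the separated molecules at ωB97M-V/def2-TZVP//B3LYP-D3(BJ)/def2-SVP in the gas phase, and going from electronic energy to free energy (harmonic, 1 M) at B3LYP-D3(BJ)/def2-SVP in the gas phase raises the barrier, counted from the separated molecules, by 14.2 kcal/mol. The low-mode treatment at that same standard state brings a 49.9 kcal/mol barrier in free energy (low modes after Grimme, 1 M) above the separated molecules at ωB97M-V/def2-TZVP//B3LYP-D3(BJ)/def2-SVP in the gas phase, and going from electronic energy to free energy (low modes after Grimme, 1 M) at B3LYP-D3(BJ)/def2-SVP in the gas phase raises the barrier, counted from the separated molecules, by 14.5 kcal/mol.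

The geometries now stay fixed and the electronic method changes. Across the methods, the barrier in electronic energy above the separated molecules in the gas phase, always with the saddle point and the minima on both sides as optimised at B3LYP-D3(BJ)/def2-SVP, comes to 30.0 kcal/mol at B3LYP-D3(BJ)/def2-SVP, 29.4 kcal/mol at B3LYP-D3(BJ)/6-31G(d), 31.7 kcal/mol at PBE0-D3(BJ)/def2-TZVP, 33.4 kcal/mol at ωB97X-D/6-311+G(d,p) and 35.4 kcal/mol at ωB97M-V/def2-TZVP. Taken one at a time, from B3LYP-D3(BJ)/def2-SVP to B3LYP-D3(BJ)/6-31G(d)//B3LYP-D3(BJ)/def2-SVP the barrier, counted from the separated molecules, moves by 0.6 kcal/mol: the two values count as about the same; both barriers are in electronic energy in the gas phase. In the next comparison, from B3LYP-D3(BJ)/def2-SVP to PBE0-D3(BJ)/def2-TZVP//B3LYP-D3(BJ)/def2-SVP the barrier, counted from the separated molecules, rises by 1.7 kcal/mol; both barriers are in electronic energy in the gas phase. Likewise, from B3LYP-D3(BJ)/def2-SVP to ωB97X-D/6-311+G(d,p)//B3LYP-D3(BJ)/def2-SVP the barrier, counted from the separated molecules, rises by 3.4 kcal/mol; both barriers are in electronic energy in the gas phase.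

What remains is where the path ends, at the bridged ring system. The step has a reaction energy of 17.8 kcal/mol in electronic energy between the minima at the two ends of the path at B3LYP-D3(BJ)/def2-SVP in the gas phase. The path carries a reaction energy of 11.1 kcal/mol in electronic energy between the minima at the two ends of the path at ωB97M-V/def2-TZVP//B3LYP-D3(BJ)/def2-SVP in the gas phase.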